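`N#Cc1cccc(-[n:3]2[n:8][n:6][c:7](-c3ccccc3)[n:4]2)c1`

The reactant has a five-membered ring of four nitrogens and one carbon. N3 bears a benzene ring with a cyano group in the meta position, C7 bears a phenyl group, and N8 and N6, which lie between them, carry no group. The reaction as drawn is `N#Cc1cccc(-[n:3]2[n:8][n:6][c:7](-c3ccccc3)[n:4]2)c1>>N#Cc1cccc([N-:3][N+:4]#[C:7]c2ccccc2)c1.[N:8]#[N:6]`. In the same step, C7-N6 and N3-N8 break, and N8 and N6 leave as dinitrogen. N4 stays bonded to N3 and C7. On the right, N3 has a formal negative charge, N4 has a formal positive charge, and C7-N4 is drawn as a triple bond.

The step drawn here, read from left to right, is a loss of dinitrogen from a 2,5-disubstituted tetrazole to a nitrile imine.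

The saddle point and the minima on both sides were optimised at B3LYP-D3(BJ)/def2-SVP, and every other level in this discussion is a single point on those geometries. How high is the barrier at the level of the geometry? What does each of the other levels give for it? What do they give for the energy between the two sides?

Energies are given in electronic energy at B3LYP-D3(BJ)/def2-SVP in the gas phase, unless something else is named, and a barrier is counted from the reactant at its lowest located minimum. The step from the tetrazole carries a 36.8 kcal/mol barrier in electronic energy above the reactant at its lowest located minimum at B3LYP-D3(BJ)/def2-SVP in the gas phase. The next single point yields a 45.4 kcal/mol barrier in electronic energy above the reactant at its lowest located minimum at PBE0-D3(BJ)/def2-SVP//B3LYP-D3(BJ)/def2-SVP in the gas phase. The three single points after it keep one functional and change the basis set. The series opens with a 45.9 kcal/mol barrier in electronic energy above the reactant at its lowest located minimum at M06-2X/6-31G(d)//B3LYP-D3(BJ)/def2-SVP in the gas phase. Its second member has a 42.9 kcal/mol barrier in electronic energy above the reactant at its lowest located minimum at M06-2X/6-311+G(d,p)//B3LYP-D3(BJ)/def2-SVP in the gas phase. Its third member comes to a 43.3 kcal/mol barrier in electronic energy above the reactant at its lowest located minimum at M06-2X/def2-TZVP//B3LYP-D3(BJ)/def2-SVP in the gas phase. The remaining single point brings a 44.3 kcal/mol barrier in electronic energy above the reactant at its lowest located minimum at ωB97X-D/6-311+G(d,p)//B3LYP-D3(BJ)/def2-SVP in the gas phase.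

Now the reaction energies, taken in the same order of levels. The step, read from left to right, comes with an 18.8 kcal/mol reaction energy in electronic energy between the separate, relaxed molecules of the two sides at B3LYP-D3(BJ)/def2-SVP in the gas phase. The next single point yields a 28.2 kcal/mol reaction energy in electronic energy between the separate, relaxed molecules of the two sides at PBE0-D3(BJ)/def2-SVP//B3LYP-D3(BJ)/def2-SVP in the gas phase. The series of three opens with a 22.1 kcal/mol reaction energy in electronic energy between the separate, relaxed molecules of the two sides at M06-2X/6-31G(d)//B3LYP-D3(BJ)/def2-SVP in the gas phase. Its second member has a 16.2 kcal/mol reaction energy in electronic energy between the separate, relaxed molecules of the two sides at M06-2X/6-311+G(d,p)//B3LYP-D3(BJ)/def2-SVP in the gas phase. Its third member comes to a 14.3 kcal/mol reaction energy in electronic energy between the separate, relaxed molecules of the two sides at M06-2X/def2-TZVP//B3LYP-D3(BJ)/def2-SVP in the gas phase. The remaining single point brings a 20.3 kcal/mol reaction energy in electronic energy between the separate, relaxed molecules of the two sides at ωB97X-D/6-311+G(d,p)//B3LYP-D3(BJ)/def2-SVP in the gas phase.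

What separates each barrier from the one at the level of the geometry? The levels come once more in the same order. Set against B3LYP-D3(BJ)/def2-SVP, PBE0-D3(BJ)/def2-SVP//B3LYP-D3(BJ)/def2-SVP raises the barrier, counted from the reactant at its lowest located minimum, by 8.5 kcal/mol, both in electronic energy in the gas phase. Within the series of three, set against B3LYP-D3(BJ)/def2-SVP, M06-2X/6-31G(d)//B3LYP-D3(BJ)/def2-SVP raises the barrier, counted from the reactant at its lowest located minimum, by 9.1 kcal/mol, both in electronic energy in the gas phase. Next in that series, set against B3LYP-D3(BJ)/def2-SVP, M06-2X/6-311+G(d,p)//B3LYP-D3(BJ)/def2-SVP raises the barrier, counted from the reactant at its lowest located minimum, by 6.0 kcal/mol, both in electronic energy in the gas phase. For its third member, set against B3LYP-D3(BJ)/def2-SVP, M06-2X/def2-TZVP//B3LYP-D3(BJ)/def2-SVP raises the barrier, counted from the reactant at its lowest located minimum, by 6.4 kcal/mol, both in electronic energy in the gas phase. Finally, set against B3LYP-D3(BJ)/def2-SVP, ωB97X-D/6-311+G(d,p)//B3LYP-D3(BJ)/def2-SVP raises the barrier, counted from the reactant at its lowest located minimum, by 7.5 kcal/mol, both in electronic energy in the gas phase.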